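Put this step on the board and read it with me from the structures: `CN(C)C(=O)c1ccc[n:8]c1.N#C[CH2:1][Br:9]>>CN(C)C(=O)c1ccc[n+:8]([CH2:1]C#N)c1.[Br-:9]`. The forecaster reasoned that N8 should attack C1 from the side away from the bromine and expel bromide. As drawn, from left to right, this step is a Menshutkin-type alkylation of an azine at nitrogen by an alkyl halide. Partner A is `CN(C)C(=O)c1ccc[n:8]c1`, which bears N8, and partner B is `N#C[CH2:1][Br:9]`, which bears C1 and Br9.

Look at what each molecule carries. Partner A is a six-membered ring with a dimethylamide group on one ring carbon, and partner B has a cyano group on the carbon that holds the bromine. Two bonds change: N8-C1 forms and C1-Br9 breaks.

What would you make of those groups if you had only this drawing? The forecaster judged that the dimethylamide group should make N8 a somewhat weaker nucleophile. The forecaster reasoned that the cyano group should lower the barrier and that bromide should leave readily. It thought that the effect of the amide would offset part of the effect of the cyano group. It assumed that the loss of entropy on bringing two molecules together would add to the barrier. The forecaster inferred one figure for the free-energy barrier from these opposing terms.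

And the transition state? The forecaster expected C1-Br9 to be stretched noticeably beyond its equilibrium length. It expected N8-C1 to be still long at that point. It pictured bond making and bond breaking as roughly symmetric, and it concluded that the transition state would be central.

Now open the calculation. What sort of point have you reached? The saddle point carries a single imaginary frequency of 468i cm-1, with an angle N8-C1-Br9 of 174° at the transition state.

How far does the bromine move away? You start from C1-Br9 measuring 1.97 Å at the reactant end of the path and arrive at C1-Br9 measuring 2.43 Å at the transition state. The forecast of 2.35 Å for C1-Br9 was 0.08 Å too short, which counts as a hit.

Turn to the forming bond. The product end is your yardstick, with N8-C1 measuring 1.48 Å at the product end of the path, and the saddle point has N8-C1 measuring 2.13 Å at the transition state. On that length, the forecast of 2.25 Å for N8-C1 was 0.12 Å too long, which counts as a hit.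

Distances are one view of the saddle point, so take a second one from the electrons. Bond orders are Wiberg bond orders in the IAO basis and charges are IAO charges, at B3LYP-D3(BJ)/ma-def2-SVP (with p functions on hydrogen). Where does the charge go? Follow the bromine and you pass from Br9 with a charge of -0.03 e at the reactant end of the path to Br9 with a charge of -0.51 e at the transition state. On the nitrogen you pass from N8 with a charge of -0.32 e at the reactant end of the path to N8 with a charge of -0.16 e at the transition state. The attacked carbon goes from C1 with a charge of -0.31 e at the reactant end of the path to C1 with a charge of -0.16 e at the transition state.

What about the bonds themselves? The saddle point shows a bond order of 0.33 for N8-C1 and a bond order of 0.50 for C1-Br9. Measured against the two ends of the path, N8-C1 has made 35% of its change in bond order, and C1-Br9 has made 49% of its change in bond order. On average the two forming and breaking bonds stand at 42% of their change in bond order.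

And the motion across the saddle? N8-C1 makes up 52% of the stretching of the two forming and breaking bonds in the imaginary mode, and C1-Br9 makes up 48% of the stretching of the two forming and breaking bonds in the imaginary mode. You can put the balance of the two bonds into one figure, a synchronicity of 0.82 at the transition state. Along the path the bonds change in one stage. The blind forecast that the transition state would be central holds: the saddle point is central.

Which orbital pairing has the narrower gap? The gap from the HOMO of partner B to the LUMO of partner A at B3LYP-D3(BJ)/ma-def2-SVP (with p functions on hydrogen), 6.8 eV, is larger than the gap from the HOMO of partner A to the LUMO of partner B at B3LYP-D3(BJ)/ma-def2-SVP (with p functions on hydrogen), 5.2 eV.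

Now we come to the energy. The level is ωB97M-V/def2-TZVP//B3LYP-D3(BJ)/ma-def2-SVP (with p functions on hydrogen) in a conductor-like polarizable continuum model of acetonitrile and the energies are given in free energy (low modes after Grimme, 1 atm), unless something else is named; a barrier is counted from the separated molecules; the geometries were optimised in that medium too.

What does each molecule pay to take on its saddle-point shape? The electronic distortion energy of partner B at B3LYP-D3(BJ)/ma-def2-SVP (with p functions on hydrogen) in a conductor-like polarizable continuum model of acetonitrile, 22.0 kcal/mol, is larger than that of partner A, 0.5 kcal/mol. Against that bill stands an electronic interaction energy of -12.6 kcal/mol between the two distorted partners at the transition state at B3LYP-D3(BJ)/ma-def2-SVP (with p functions on hydrogen) in a conductor-like polarizable continuum model of acetonitrile. The 0.5 kcal/mol of electronic energy to distort partner A, the 22.0 kcal/mol of electronic energy to distort partner B and the electronic interaction energy of -12.6 kcal/mol between them add up to the barrier of 9.9 kcal/mol in electronic energy above the separated molecules at B3LYP-D3(BJ)/ma-def2-SVP (with p functions on hydrogen) in a conductor-like polarizable continuum model of acetonitrile.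

Where does the step finish? Across the whole step the calculation has a -3.0 kcal/mol reaction energy in free energy (low modes after Grimme, 1 atm) between the separate, relaxed molecules of the two sides at ωB97M-V/def2-TZVP//B3LYP-D3(BJ)/ma-def2-SVP (with p functions on hydrogen) in a conductor-like polarizable continuum model of acetonitrile.

And how high is the climb in free energy? The climb comes out as a barrier in free energy (low modes after Grimme, 1 atm) above the separated molecules at ωB97M-V/def2-TZVP//B3LYP-D3(BJ)/ma-def2-SVP (with p functions on hydrogen) in a conductor-like polarizable continuum model of acetonitrile that comes to 30.7 kcal/mol. The blind forecast of 20.0 kcal/mol for the barrier in free energy (low modes after Grimme, 1 atm) above the separated molecules at ωB97M-V/def2-TZVP//B3LYP-D3(BJ)/ma-def2-SVP (with p functions on hydrogen) in a conductor-like polarizable continuum model of acetonitrile was 10.7 kcal/mol too low.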